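What does this step join to what, atom by atom, and what stands on the atoms that react?

Start with the groups on and next to the reacting atoms, which the drawing puts in plain view: `CC(=O)O/[CH:6]=[CH:7]/[CH:9]=[CH2:1].c1ccc([CH:2]=[S:3])cc1>>CC(=O)O[C@@H:6]1[CH:7]=[CH:9][CH2:1][S:3][C@H:2]1c1ccccc1`. As drawn, from left to right, this step is a hetero-Diels-Alder reaction of a diene with a thiocarbonyl compound.

The first molecule on the left, `[CH2:1]=[CH:9]/[CH:7]=[CH:6]/OC(C)=O`, is an open chain of four carbons in the order C6, C7, C9, C1, with double bonds between C6 and C7 and between C9 and C1. C6 carries an acetoxy group, bonded through its oxygen, and one hydrogen. C7 and C9 each carry one hydrogen, and C1 is a methylene end. The second molecule, `[S:3]=[CH:2]c1ccccc1`, is thiobenzaldehyde: C2 carries a phenyl group and one hydrogen and is double-bonded to the sulfur atom S3, which has no other substituent.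

On the right stands `CC(=O)O[C@@H:6]1[CH:7]=[CH:9][CH2:1][S:3][C@H:2]1c1ccccc1`, a six-membered ring of five carbons and one sulfur. Two bonds form: C6-C2 joins the carbon with the acetoxy group to the carbon with the phenyl group, and C1-S3 joins the methylene end to the sulfur. C6-C7 drops to a single bond, C9-C1 drops to a single bond and C2-S3 drops to a single bond, while C7-C9 rises to a double bond. The drawing of the product specifies the configuration at C6 and at C2.

All energies are electronic energies in the gas phase; the two levels differ in how the energy is computed, not in the structures: the geometries are those of B3LYP-D3(BJ)/def2-SVP; each reaction energy is taken between the separate, relaxed molecules of the two sides. For this step the calculation gives a reaction energy of -36.6 kcal/mol at M06-2X/def2-TZVP and of -40.3 kcal/mol at ωB97M-V/def2-TZVP; the shift is -3.7 kcal/mol. In this class, with 160 steps counted, the same change of level shifts the reaction energy by -2.8 kcal/mol in the median, by -4.3 kcal/mol to -1.4 kcal/mol in eight of ten; among those counted, this step lies inside that span. For a further step in this class, the class's rule gives that step's reaction energy at ωB97M-V/def2-TZVP as the one at M06-2X/def2-TZVP less 2.8 kcal/mol, usually to within 1.5 kcal/mol, that span's farthest reach from its median; it is the shift's spread that the margin measures: how near either level comes to the true value is another matter; in this class the margin exceeds half of the median shift (1.5 kcal/mol against 2.8 kcal/mol): eight of ten counted steps shift the same way, by anything from -4.3 kcal/mol to -1.4 kcal/mol, so the rule gives the direction rather than the size. For this step the rule yields -36.6 kcal/mol less 2.8 kcal/mol, that is -39.4 kcal/mol; the calculation at ωB97M-V/def2-TZVP has -40.3 kcal/mol, a gap of 0.9 kcal/mol, inside the margin; taken over unchanged, the value at M06-2X/def2-TZVP would lie 3.7 kcal/mol from the one at ωB97M-V/def2-TZVP.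

How often such an estimate holds was counted on some computed cases of the class; for further cases it may hold less often.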